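Question: how does `O[CH:2]1[CH2:5][CH2:3][O:6]1` break up into `O=CO` and `C=C`, how high is the barrier, and what does the transition state look like?

The forecaster thought at once of a four-membered ring falling apart into two fragments with double bonds. As drawn, the ring consists of C2, O6, C3 and C5, and C2 carries a hydroxyl group outside the ring. C2-C5 breaks and C3-O6 breaks, and these two bonds lie opposite each other in the ring. C2-O6 rises to a double bond, and C3-C5 rises to a double bond.

The forecaster reasoned that a fragmentation of this kind is disfavoured by symmetry, and it reasoned that a tight and even geometry would therefore be closed to it. One bond should open well ahead of the other, and the forecaster expected the barrier to be costly for that reason. The forecaster argued that the hydroxyl group on C2 should ease the cleavage. In the forecaster's view C2 would turn short of electrons as its bond to C5 stretches, and both oxygen atoms attached to it should steady it. The forecaster concluded that C2-C5 would be stretched a long way at the transition state, while it thought that C3-O6 would trail at a shorter distance. The growing double bonds were expected to pay back part of the cost. The forecaster judged that the barrier should come out somewhat below that of a ring lacking the hydroxyl group. With one bond expected to be largely broken and the other only in part, the forecaster guessed a central position for the transition state.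

Now the calculation, beginning with the geometry. The reacting atoms form a ring of four atoms at the saddle point, which carries a single imaginary frequency of 1050i cm-1. The ring bond at the hydroxyl-bearing carbon starts as C2-C5 at 1.55 Å at the reactant end of the path, and the optimised saddle point has C2-C5 at 2.00 Å at the transition state. For this distance, the forecast of 2.20 Å for C2-C5 is 0.20 Å longer than the calculated value. The carbon-oxygen bond across the ring starts as C3-O6 at 1.44 Å at the reactant end of the path and is found as C3-O6 at 1.95 Å at the transition state. The forecast of 1.90 Å for C3-O6 is 0.05 Å shorter than the calculated value and counts as a hit.

The next question is how the electrons have shifted at that geometry. A convention is needed here: charges are IAO charges and bond orders are Wiberg bond orders in the IAO basis, at B3LYP-D3(BJ)/def2-SVP. The two opening bonds appear as C2-C5 with a bond order of 0.44 at the transition state and C3-O6 with a bond order of 0.39. Of the two bonds that stay, the computed values are C3-C5 with a bond order of 1.30 and C2-O6 with a bond order of 1.26. Expressed as progress, C2-C5 has made 55% of its change in bond order, and C3-O6 has made 59% of its change in bond order. The two bonds thus open more evenly than in the forecast, which had C2-C5 well ahead of C3-O6. In the motion across the saddle point, C2-C5 makes up 58% of the stretching of the two breaking bonds in the imaginary mode. As to where the saddle point lies, the blind forecast that the transition state would be central holds: the saddle point is central.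

Energies come at the end. For these, energies are given in electronic energy at ωB97M-V/def2-TZVP//B3LYP-D3(BJ)/def2-SVP in the gas phase, unless something else is named, and a barrier is counted from the minimum at the reactant end of the path. The fragmentation has a -6.8 kcal/mol reaction energy in electronic energy between the minima at the two ends of the path at ωB97M-V/def2-TZVP//B3LYP-D3(BJ)/def2-SVP in the gas phase. The climb to the saddle point is a 53.9 kcal/mol barrier in electronic energy above the minimum at the reactant end of the path at ωB97M-V/def2-TZVP//B3LYP-D3(BJ)/def2-SVP in the gas phase. Against this height, the blind forecast of 51.0 kcal/mol for the barrier in electronic energy above the minimum at the reactant end of the path at ωB97M-V/def2-TZVP//B3LYP-D3(BJ)/def2-SVP in the gas phase lies 2.9 kcal/mol under the calculated value.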